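What barrier and what transition state belong to the step `CC[C:5]#[N+:8][N-:6]C.c1csc([C:2]#[CH:7])c1>>CC[c:5]1[n:8][n:6](C)[c:2](-c2cccs2)[cH:7]1`?

The forecaster pictured a dipole running from C5 through N8 to N6, which would add across the alkyne. As drawn, from left to right, this step is a 1,3-dipolar cycloaddition of a nitrile imine to an alkyne. Partner A is `CC[C:5]#[N+:8][N-:6]C`, which bears C5, N6 and N8, and partner B is `[CH:7]#[C:2]c1cccs1`, which bears C2 and C7.

As drawn, C5 carries an ethyl group, N6 a methyl group, C2 a thiophene ring and C7 a hydrogen. Two bonds must form, C5-C7 and N6-C2, and they close a ring of five atoms.

The forecaster reasoned that C5 would be the electrophilic end of the dipole. It expected C7 to be the more nucleophilic and less encumbered end of the alkyne. The forecaster concluded that these two atoms should pair most tightly. The forecaster judged that the methyl group on N6 and the thiophene ring on C2 would keep the other pair apart, and that the nitrogen lone pair would be a softer partner. N6-C2 should therefore stay the longer of the two forming bonds.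

For the height of the step, the forecaster assumed that a reactive dipole would pay small distortion costs, and it inferred a barrier from that. The conjugation of the thiophene ring with the alkyne should also help the barrier. The forecaster argued that the large energy release on forming the ring would pull the saddle point toward the reactants, and that the transition state should therefore be early.

Turning to energies, what follows is electronic energy at ωB97M-V/def2-TZVP on geometries from B3LYP-D3(BJ)/def2-SVP in the gas phase, with each barrier counted from the separated molecules, wherever nothing else is named. In the calculation, with the saddle point and the minima on both sides kept as optimised at B3LYP-D3(BJ)/def2-SVP, the barrier in electronic energy above the separated molecules in the gas phase comes to 7.8 kcal/mol at B3LYP/6-31G(d), 5.8 kcal/mol at ωB97X-D/6-311+G(d,p) and 5.7 kcal/mol at ωB97M-V/def2-TZVP. The blind forecast of 11.0 kcal/mol for the barrier in electronic energy above the separated molecules at ωB97M-V/def2-TZVP//B3LYP-D3(BJ)/def2-SVP in the gas phase lies 5.3 kcal/mol over the calculated value.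

Between the two ends of the step the calculation places a -113.0 kcal/mol reaction energy in electronic energy between the separate, relaxed molecules of the two sides at ωB97M-V/def2-TZVP//B3LYP-D3(BJ)/def2-SVP in the gas phase. Both partners must distort to reach the saddle point, and the electronic distortion energy of partner A at B3LYP-D3(BJ)/def2-SVP in the gas phase, 7.7 kcal/mol, is larger than that of partner B, 5.6 kcal/mol. The partners, once distorted, then show an electronic interaction energy of -11.6 kcal/mol between the two distorted partners at the transition state at B3LYP-D3(BJ)/def2-SVP in the gas phase. Among the frontier orbitals of the separate partners, the gap from the HOMO of partner A to the LUMO of partner B at B3LYP-D3(BJ)/def2-SVP, 4.4 eV, is smaller than the gap from the HOMO of partner B to the LUMO of partner A at B3LYP-D3(BJ)/def2-SVP, 6.0 eV.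

The geometry of the saddle point comes next. The optimised structure has C5-C7 at 2.33 Å at the transition state, and the forecast of 2.20 Å for C5-C7 is 0.13 Å shorter than the calculated value and counts as a hit. For the other new bond, the same structure has N6-C2 at 2.55 Å, and the forecast of 2.55 Å for N6-C2 is exactly the calculated value and counts as a hit. The finished ring has C5-C7 at 1.42 Å at the product end of the path and N6-C2 at 1.37 Å.

What remains is the electronic state of these bonds at the saddle point. By bond order is meant the Wiberg bond order in the IAO basis, by charge the IAO charge, at B3LYP-D3(BJ)/def2-SVP. The calculation has C5-C7 with a bond order of 0.22 at the transition state and N6-C2 with a bond order of 0.15. Within the partners it has N8-N6 with a bond order of 1.46, C5-N8 with a bond order of 2.10 and C7-C2 with a bond order of 2.56.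

How far have the two new bonds come? C5-C7 stands at 16% of its change in bond order, and N6-C2 stands at 12% of its change in bond order. On average the two forming bonds stand at 14% of their change in bond order. Along the path the bonds change in one stage. The blind forecast that the transition state would be early holds: this is an early transition state.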